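Let us start from what is drawn on the board: `CC[C:8](CC)([CH2:6]C=O)[Se@@:7](C)=[O:3]>>CC[C:8](CC)=[CH:6]C=O.C[Se:7][OH:3]`. C8 carries two ethyl groups and the selenium atom Se7. Se7 carries a methyl group and O3. C6 stands next to C8, and it bears H6 and an aldehyde group.

As drawn, from left to right, this step is a selenoxide syn elimination.

Comparing the two sides, we see that H6-O3 forms, H6-C6 breaks, C8-Se7 breaks, Se7-O3 drops to a single bond and C6-C8 rises to a double bond.

Before we look at any energy, let us walk through what one would expect from these structures alone. The forecaster pictured a single concerted motion with no charged intermediates. The forecaster reasoned that the aldehyde on C6 should make H6 acidic. It reasoned that the carbonyl should also spread the negative charge developing on C6. The forecaster argued that the C8-Se7 bond should be long and ready to let go at a carbon bearing two ethyl groups. Conjugation with the aldehyde was thought to lower both the transition state and the product. For the overall balance, one would expect a weak C8-Se7 bond and the H6-C6 bond to give way to a strong H6-O3 bond and a conjugated C6-C8 double bond. That exchange should leave the step downhill in electronic energy.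

How high is the climb? Before we write a number on the board, we settle the count: unless something else is named, barriers are counted from the reactant at its lowest located minimum and given in electronic energy, in the gas phase, at ωB97M-V/def2-TZVP//B3LYP-D3(BJ)/def2-SVP. The calculation gives a barrier of 11.8 kcal/mol in electronic energy above the reactant at its lowest located minimum at ωB97M-V/def2-TZVP//B3LYP-D3(BJ)/def2-SVP in the gas phase.

The blind forecast of 17.0 kcal/mol for the barrier in electronic energy above the reactant at its lowest located minimum at ωB97M-V/def2-TZVP//B3LYP-D3(BJ)/def2-SVP in the gas phase lies 5.2 kcal/mol over the calculated value.

The count can also open at the minimum on the reactant end of the path, which carries a barrier of 11.8 kcal/mol in electronic energy above the minimum at the reactant end of the path at ωB97M-V/def2-TZVP//B3LYP-D3(BJ)/def2-SVP in the gas phase.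

Now we keep the structures and vary the level: on the geometries optimised at B3LYP-D3(BJ)/def2-SVP, the saddle point's and those of the minima on both sides, the barrier in electronic energy above the reactant at its lowest located minimum in the gas phase comes to 6.9 kcal/mol at B3LYP-D3(BJ)/def2-SVP, 10.6 kcal/mol at M06-2X/def2-TZVP, 8.7 kcal/mol at PBE0-D3(BJ)/def2-TZVP and 11.8 kcal/mol at ωB97M-V/def2-TZVP. Two of those entries we can set against the level of the geometries. Set against B3LYP-D3(BJ)/def2-SVP, M06-2X/def2-TZVP//B3LYP-D3(BJ)/def2-SVP raises the barrier, counted from the reactant at its lowest located minimum, by 3.7 kcal/mol; both barriers are in electronic energy in the gas phase. Likewise, set against B3LYP-D3(BJ)/def2-SVP, PBE0-D3(BJ)/def2-TZVP//B3LYP-D3(BJ)/def2-SVP raises the barrier, counted from the reactant at its lowest located minimum, by 1.8 kcal/mol; both barriers are in electronic energy in the gas phase.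

Last comes the surrounding medium, one solvent at a time, each in two continuum models. The barrier, counted from the reactant at its lowest located minimum, rises by 1.5 kcal/mol on the way from the gas phase into a conductor-like polarizable continuum model of acetonitrile, at B3LYP-D3(BJ)/def2-SVP, in electronic energy. In the second model, the barrier, counted from the reactant at its lowest located minimum, moves by 0.9 kcal/mol on the way from the gas phase into the SMD (solvation model based on density) continuum model of acetonitrile, at B3LYP-D3(BJ)/def2-SVP, in electronic energy: the two values count as about the same. We turn to the other solvent. The barrier, counted from the reactant at its lowest located minimum, moves by 0.8 kcal/mol on the way from the gas phase into a conductor-like polarizable continuum model of toluene, at B3LYP-D3(BJ)/def2-SVP, in electronic energy: the two values count as about the same. Its second model completes the set: the barrier, counted from the reactant at its lowest located minimum, moves by 0.4 kcal/mol on the way from the gas phase into the SMD (solvation model based on density) continuum model of toluene, at B3LYP-D3(BJ)/def2-SVP, in electronic energy: the two values count as about the same.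

Where does the step lead? The path ends at a reaction energy of -8.3 kcal/mol in electronic energy between the minima at the two ends of the path at ωB97M-V/def2-TZVP//B3LYP-D3(BJ)/def2-SVP in the gas phase. Its two ends also carry a reaction energy of -11.8 kcal/mol in electronic energy between the minima at the two ends of the path at B3LYP-D3(BJ)/def2-SVP in the gas phase. The separated molecules come to a reaction energy of -4.0 kcal/mol in electronic energy between the separate, relaxed molecules of the two sides at ωB97M-V/def2-TZVP//B3LYP-D3(BJ)/def2-SVP in the gas phase.

The blind forecast of -10.0 kcal/mol for the reaction energy in electronic energy between the separate, relaxed molecules of the two sides at ωB97M-V/def2-TZVP//B3LYP-D3(BJ)/def2-SVP in the gas phase lies 6.0 kcal/mol under the calculated value.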